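`COc1ccc([C@@H:9]2[N:8]=[C:7](OC)[CH2:2]2)cc1`

A methoxy group sits on C7 and an aryl group on C9: these are the two substituents that the reactant, `CO[C:7]1=[N:8][C@@H:9](c2ccc(OC)cc2)[CH2:2]1`, places on its reacting atoms. The aryl group is a benzene ring with a second methoxy group at the position opposite its bond to C9. C9 also holds one hydrogen and is the one stereocentre of the molecule as drawn. C2 is a methylene carbon, with two hydrogens and no other group. N8 carries no substituent.

The skeleton of the reactant is a four-membered ring of three carbons and one nitrogen, with one double bond inside the ring. In the labelled drawing, `COc1ccc([C@@H:9]2[N:8]=[C:7](OC)[CH2:2]2)cc1`, the ring can be followed atom by atom: C7 is doubly bonded to N8, N8 is singly bonded to C9, C9 is singly bonded to C2, and C2 is singly bonded to C7. The methylene carbon C2 therefore stands between the two substituted carbons, and the nitrogen N8 stands between them on the other side of the ring.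

In this reaction C2-C9 breaks and the ring opens. In the same step, C2-C7 rises to a double bond, N8-C9 rises to a double bond, and C7-N8 drops to a single bond.

The product, `[CH2:2]=[C:7](/[N:8]=[CH:9]/c1ccc(OC)cc1)OC`, is an open chain that runs C2, C7, N8, C9, and it is an isomer of the reactant. C2 is now a terminal methylene group. The methoxy group stays on C7, in the interior of the chain, next to N8. The aryl group, with its own methoxy group unchanged, stays on C9 at the far end of the chain, and C9 keeps its one hydrogen. The product has no stereocentre.

As drawn, this reaction is a four-electron ring opening of a 1-azetine; a card of that class is counted over 41 such reactions that we have computed ourselves, each with a path that joins its two ends; all of them are computed here along the path that forms the new carbon-nitrogen double bond in the (E) form, and start from a 2-methoxy-1-azetine with a group at position 4; the card was counted without this reaction, of which the same holds. A barrier counts from the minimum at the reactant end of the path; all energies are electronic, at ωB97M-V/def2-TZVP//B3LYP-D3(BJ)/def2-SVP in the gas phase. From 27.7 kcal/mol to 38.9 kcal/mol run the middle eight tenths of the card's barriers; their median, 34.8 kcal/mol, is what the card estimates for this reaction. Tried on its own members, each left out in turn, the median of the others misses the calculated barrier by 2.9 kcal/mol on the mean; 54% of these estimates lie within two kcal/mol. This reaction's barrier from the calculation itself is 32.3 kcal/mol. That lies inside the span of the card's middle eight tenths. At 2.5 kcal/mol too high, the estimate's miss is about as large as the card's mean error of 2.9 kcal/mol. At the saddle point, C2-C9: between 2.12 Å and 2.17 Å in eight of ten of the card's reactions, 2.16 Å in their median, which is the estimate, 2.15 Å in the calculation, 0.01 Å apart. Judged by how far the bond changes have come, the transition state is central.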